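Which groups sit on the reacting atoms of `CC(C)(C)[CH:6]=[N+:8]=[N-:3].C[C:7]#[C:1]C(F)F>>CC(C)(C)[C@@H:6]1[N:8]=[N:3][C:1](C(F)F)=[C:7]1C`?

In the diazo compound `CC(C)(C)[CH:6]=[N+:8]=[N-:3]`, C6 carries a tert-butyl group and one hydrogen and is doubly bonded to N8, which bears the formal positive charge. The terminal nitrogen, N3, bears the formal negative charge. In the alkyne `C[C:7]#[C:1]C(F)F`, the triple bond C7-C1 has a methyl group on C7 and a difluoromethyl group on C1.

As drawn, from left to right, this step is a 1,3-dipolar cycloaddition of a diazo compound to an alkyne.

Which bonds change, and between which atoms? Two bonds form: C6-C7 joins the diazo carbon to the alkyne carbon with the methyl group, and N3-C1 joins the terminal nitrogen to the alkyne carbon with the difluoromethyl group. C6-N8 drops to a single bond, and C7-C1 is drawn as a double bond on the product side.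

What is new in the product `C[C:7]1=[C:1](C(F)F)[N:3]=[N:8][C@H:6]1C(C)(C)C`? It has a five-membered ring of C6, N8, N3, C1 and C7, and it carries no formal charges. C6 now bears four different substituents and is a stereocentre.

Gas phase, electronic energies, barriers from the complex of the two partners; the geometries come from B3LYP-D3(BJ)/def2-SVP.

This step's barrier is 20.2 kcal/mol at M06-2X/def2-TZVP and 19.0 kcal/mol at ωB97M-V/def2-TZVP: it moves by -1.2 kcal/mol.

The moves of 54 steps computed alike in its class have the median -1.5 kcal/mol; eight of ten of those steps lie between -2.1 kcal/mol and -1.1 kcal/mol: this step lies inside that span.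

The ωB97M-V/def2-TZVP barrier of a next step computed alike is estimated from its M06-2X/def2-TZVP barrier by adding the class's median, and 0.6 kcal/mol is the allowance: no fewer than eight of ten counted steps lay within the allowance.

Before anything is added, this step's two barriers stand 1.2 kcal/mol apart; with the median added the sum reads 18.7 kcal/mol and misses by 0.3 kcal/mol: within the allowance.

The 54 steps counted do not include this step.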